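Question: what does the transition state of `[c:7]1([nH:3]cccc1)=[O:2].CCS[C@@:1](C)([N@H+:5](Cc1nnnn1Cc1ccccc1)C(c1ccccc1)c1ccccc1)[O-:10]>>c1(ccccc1)C(c1ccccc1)[N:5](Cc1nnnn1Cc1ccccc1)[C@@:1](SCC)(C)[OH:10].[c:7]1([n:3]cccc1)[OH:2]` look like, and what does it cost?

The forecaster could see the structures, the bonds that change, the level and the medium, and it could see no number of the calculation. The drawing shows the pyridone and the substrate as the reactants. In the substrate C1 carries an ethylthio group, a methyl group, O10 with a negative charge and N5 with a positive charge. N5 bears H5, a benzhydryl group and a methylene group that links it to a tetrazole ring with a benzyl group. In the pyridone H3 sits on N3, and C7 next to N3 carries O2 as a carbonyl oxygen. Two bonds form, O10-H3 and H5-O2, and two break, N5-H5 and N3-H3. As drawn, the step is a proton relay by way of 2-pyridone that turns a zwitterionic tetrahedral adduct into the neutral form.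

The forecaster reasoned that unscreened charges on adjacent atoms around C1 would make the reactant very unstable. It argued that O10 would be a far stronger base than the deprotonated pyridone. It judged the ammonium at N5 to be a strong acid. The forecaster concluded that the step should be strongly downhill and that an early saddle point with a very low barrier should follow from this. The forecaster pictured H3 moving first and O2 then becoming basic enough to take H5. At the saddle point H3 should lie somewhat nearer O10 than N3. H5 should lie nearer N5 and should be well engaged with O2.

OrbMol v2 (a neural network potential) gave both energies and geometries. Counting starts at the minimum on the reactant side, with gas-phase free energy (298 K, 1 atm, Grimme's treatment of low modes); at the reactant end the molecules lie together as a single complex.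

The cost comes next. The step has a barrier of 2.0 kcal/mol. The blind forecast of 3.0 kcal/mol for the barrier lies 1.0 kcal/mol over the calculated value. The barrier is counted from a single conformer and arrangement of the partners, and a lower one may exist.

Now the geometry, beginning at O10. The product has O10-H3 measuring 1.00 Å at the product end of the path. The saddle point has O10-H3 at 1.16 Å at the saddle. Turning to N5, the reactant has N5-H5 measuring 1.05 Å at the reactant end of the path. The saddle point gives N5-H5 of length 1.11 Å at the saddle point.

How far have the bonds changed? The Wiberg bond orders were taken from GFN2-xTB. For the bonds to H3, the saddle point shows a bond order of 0.50 for O10-H3 at the saddle and a bond order of 0.37 for N3-H3. For the bonds to H5, it shows a bond order of 0.68 for N5-H5 and a bond order of 0.20 for H5-O2. Around C1 come a bond order of 1.14 for C1-O10 and a bond order of 0.84 for N5-C1. In the pyridone ring stands a bond order of 1.36 for O2-C7.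

The pyridone nitrogen is the next place to look. The reactant has N3-H3 of length 1.04 Å at the reactant end. The optimised saddle point has N3-H3 measuring 1.35 Å at the saddle. The forecast of 1.30 Å for N3-H3 is 0.05 Å shorter than the calculated value.

The carbonyl oxygen remains. The product has H5-O2 at 0.99 Å at the path's end. At the transition state the calculation gives an H5-O2 distance of 1.47 Å at the transition state. The guess of 1.50 Å for H5-O2 is 0.03 Å longer than the calculated value. The potential was built to copy ωB97M-V/def2-TZVPD. The energy of the saddle point was lowered by three tenths of a kcal/mol, to match DFT on like steps.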